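A: Start from the two drawings, `[CH:4]1=[CH:5]C[C@H:8](c2ccco2)[CH:3]=[CH:7]1` and `[CH:7]1=[CH:4][CH2:5]C[C:8](c2ccco2)=[CH:3]1`. The forecaster thought at once of a hydrogen that walks across the diene of the carbocycle. H8 stands on C8, the carbon that also carries the furyl group. H8-C8 breaks, H8-C5 forms, and no other atom changes its partner.

B: And what did it make of the furyl group?

A: The forecaster reasoned that the furyl group would stabilise whatever character builds up on C8 on the way. It expected the barrier to be brought down by that.

B: How did it picture the hydrogen at the top of the path?

A: The forecaster pictured H8 bridging C8 and C5 with both partial bonds stretched beyond a normal bond to hydrogen. It expected the product to be the more stable side, so that H8-C8 should be a little the shorter of the two contacts. The difference was expected to be small, and the forecaster judged the transition state central.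

B: Then the geometry comes next. What do the ends of the path look like?

A: The optimised structures have H8-C8 measuring 1.11 Å at the reactant end of the path, and on the other side H8-C5 measuring 1.11 Å at the product end of the path.

B: And at the saddle point, the contact to C5?

A: There the calculation finds H8-C5 measuring 1.56 Å at the transition state. The forecast of 1.45 Å for H8-C5 came out 0.11 Å too short, which counts as a hit.

B: Now the contact that is being given up.

A: The same structure shows H8-C8 measuring 1.51 Å. On this length, the forecast of 1.38 Å for H8-C8 came out 0.13 Å too short, which counts as a hit.

B: Is the motion at the saddle point really that of the hydrogen?

A: The structure has a single imaginary frequency of 1472i cm-1. Within that mode, of the stretching of the two forming and breaking bonds in the imaginary mode, H8-C5 makes up 48%.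

B: Lengths are one yardstick. How far have the bonds come electronically?

A: A word on definitions: charges are IAO charges and bond orders are Wiberg bond orders in the IAO basis, at B3LYP-D3(BJ)/def2-SVP. In those terms H8-C5 has made 43% of its change in bond order at the transition state, and H8-C8 has made 52% of its change in bond order. For the pair, the two forming and breaking bonds have made 48% of their change in bond order on average.

B: Which settles where the saddle point lies along the path?

A: The blind forecast that the transition state would be central holds: the transition state is central.

B: What about the carbon chain between C8 and C5?

A: It carries a bond order of 1.29 for C8-C3 at the transition state, a bond order of 1.50 for C3-C7 and a bond order of 1.40 for C7-C4. The remaining link shows a bond order of 1.43 for C4-C5.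

B: Does charge pile up on the migrating hydrogen?

A: The hydrogen goes from a charge of 0.14 e on H8 at the reactant end of the path to a charge of 0.11 e on H8 at the transition state.

B: Good. Now the energies. By what convention?

A: For everything that comes now, barriers are counted from the reactant at its lowest located minimum; unless something else is named they are given in free energy (harmonic, 1 atm), in the gas phase, at ωB97M-V/def2-TZVP//B3LYP-D3(BJ)/def2-SVP. The two sides are separated by a reaction energy of -4.8 kcal/mol in free energy (harmonic, 1 atm) between the separate, relaxed molecules of the two sides at ωB97M-V/def2-TZVP//B3LYP-D3(BJ)/def2-SVP in the gas phase.

B: Does a surrounding medium touch the climb?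

A: As for acetonitrile, going from the gas phase to a conductor-like polarizable continuum model of acetonitrile at B3LYP-D3(BJ)/def2-SVP, in electronic energy, moves the barrier, counted from the reactant at its lowest located minimum, by 0.1 kcal/mol, which counts as about the same.

B: And the height of the climb itself?

A: The hydrogen shift faces a barrier in free energy (harmonic, 1 atm) above the reactant at its lowest located minimum at ωB97M-V/def2-TZVP//B3LYP-D3(BJ)/def2-SVP in the gas phase that comes to 38.8 kcal/mol. The blind forecast of 23.0 kcal/mol for the barrier in free energy (harmonic, 1 atm) above the reactant at its lowest located minimum at ωB97M-V/def2-TZVP//B3LYP-D3(BJ)/def2-SVP in the gas phase came out 15.8 kcal/mol too low.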